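`C=CC[N+:3](=[CH2:1])[O-:2].Cl[C:7]#[CH:9]`

Two bonds have to be made in this case, C1-C9 and O2-C7, and none is broken outright. The partners are `C=CC[N+:3](=[CH2:1])[O-:2]`, in which the methylene carbon C1 is doubly bonded to a positively charged N3 that carries the negatively charged O2 and an allyl group, and `Cl[C:7]#[CH:9]`, an alkyne with chlorine on C7 and hydrogen on C9. The product is `C=CC[N:3]1[CH2:1][CH:9]=[C:7](Cl)[O:2]1`. In the drawn structures C1-N3 drops to a single bond. C9-C7, drawn triple in the alkyne, is drawn double in the product. The formal charges on N3 and O2 are gone in the product, and the chlorine ends on the ring carbon that is attached to oxygen. The ring of the product has five members: O2, N3, C1, C9 and C7. The allyl group on N3 is drawn the same on both sides of the equation and takes no part in the list of changing bonds.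

The structures leave several things open. Where along the path does the transition state lie? How far have the two new bonds come at that point, and does either have an advantage there? How high is the barrier, and what does a second level of theory make of it? Is there any intermediate stop between the partners and the ring?

Two conventions are needed for what comes next. Throughout, by bond order is meant the Wiberg bond order in the IAO basis. As for the energies, energies are given in electronic energy at B3LYP-D3(BJ)/def2-SVP in the gas phase, unless something else is named, and a barrier is counted from the complex of the two partners.

On the question of intermediate stops, the path has a single stage. The place to look at is therefore the top of the single climb, where the reacting atoms form a ring of five atoms and both contacts, carbon to carbon and oxygen to carbon, can be read side by side. In the computed path, at 36% of the stretch of the path in which the bonds change the electronic energy at B3LYP-D3(BJ)/def2-SVP in the gas phase is 11.1 kcal/mol above the complex of the two partners, with C1-C9 at 2.27 Å (bond order 0.30), O2-C7 at 2.16 Å (0.27). For the relative progress of the two contacts, at the transition state, C1-C9 and O2-C7 are about equally far along. As to the position of this point, judged by how far the bond changes have come, the transition state is early.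

The height of this point is the barrier of the path, and the geometry level returns a barrier in electronic energy above the complex of the two partners at B3LYP-D3(BJ)/def2-SVP in the gas phase that comes to 11.1 kcal/mol. A single-point treatment on the same geometries yields a barrier in electronic energy above the complex of the two partners at ωB97M-V/def2-TZVP//B3LYP-D3(BJ)/def2-SVP in the gas phase that comes to 13.9 kcal/mol.

What remains is the descent toward the ring. The things to look at there are again the two contacts and the energy relative to the complex, now at a point beyond the summit. In the calculation, at 73% of the stretch of the path in which the bonds change the electronic energy at B3LYP-D3(BJ)/def2-SVP in the gas phase is 12.8 kcal/mol below the complex of the two partners, with C1-C9 at 1.82 Å (bond order 0.81), O2-C7 at 1.76 Å (0.71).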